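`O=[S@@:1](c1ccccc1)[O:7][CH2:5][C:2]#[C:9]C1CC1`

Take nothing here on trust except the drawing. S1 carries a phenyl ring and a doubly bonded oxygen, and its third neighbour is O7. O7 leads on to the methylene carbon C5, C5 stands on the alkyne carbon C2, and C2 is triply bonded to C9, which carries a cyclopropyl ring. The drawn reaction is `O=[S@@:1](c1ccccc1)[O:7][CH2:5][C:2]#[C:9]C1CC1>>O=[S@@:1](c1ccccc1)(=[O:7])[C:9](C1CC1)=[C:2]=[CH2:5]`. As drawn, from left to right, this step is a [2,3] rearrangement of a propargyl sulfinate to an allenyl sulfone.

Compared atom by atom, the two sides differ in this way: C9-S1 is a new bond and C5-O7 is lost. On the right, S1 holds the phenyl ring, two doubly bonded oxygens and C9. C9 keeps its cyclopropyl ring, and C5 stays a methylene carbon, now at the end of the allenyl unit. As drawn, C2-C5 rises to a double bond, O7-S1 rises to a double bond, and C9-C2 drops to a double bond. The five atoms to watch are S1, O7, C5, C2 and C9; the phenyl ring and the cyclopropyl ring stand as drawn on both sides.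

Distances and energies have to come from the calculation, and its terms come here: here the level is B3LYP-D3(BJ)/def2-SVP in the gas phase, energies are told in electronic energy and a barrier is measured from the minimum at the reactant end of the path, save where something else is named. The charges are IAO charges and the bond orders are of Wiberg's kind, in the IAO basis.

Look at the bond that is lost and the new one: on the climb, how long are C5-O7 and C9-S1, and what bond order does each hold? The point at 26% of the stretch of the path in which the bonds change has an electronic energy at B3LYP-D3(BJ)/def2-SVP in the gas phase of 29.7 kcal/mol above the minimum at the reactant end of the path, with 2.44 Å for C9-S1 (bond order 0.18), 1.79 Å for C5-O7 (0.62).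

Where does the transition state lie? The transition state comes at 37% of the stretch of the path in which the bonds change. How far, in bond order, have C5-O7 and C9-S1 come there? The two forming and breaking bonds have made 46% of their change in bond order at the transition state, on average: by that measure (under 40% early, over 60% late) it is central; where it lies on the way, in per cent of the stretch, is another measure. How high does the path stand at that saddle? The calculation finds a barrier that comes to 31.7 kcal/mol in electronic energy above the minimum at the reactant end of the path at B3LYP-D3(BJ)/def2-SVP in the gas phase. Beside it stands a barrier that comes to 32.5 kcal/mol in electronic energy above the minimum at the reactant end of the path at ωB97M-V/def2-TZVP//B3LYP-D3(BJ)/def2-SVP in the gas phase.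

Past the saddle, what has become of C5-O7, and how long is C9-S1 by now? The point at 75% of the stretch of the path in which the bonds change has an electronic energy at B3LYP-D3(BJ)/def2-SVP in the gas phase of 20.1 kcal/mol above the minimum at the reactant end of the path, with 2.06 Å for C9-S1 (bond order 0.55), 2.45 Å for C5-O7 (0.07).

From the point at 75% of that stretch the energy has 20.9 kcal/mol yet to fall to the minimum at the product end of the path. The step as drawn has a reaction energy that comes to -0.8 kcal/mol in electronic energy between the minima at the two ends of the path at B3LYP-D3(BJ)/def2-SVP in the gas phase. Oxidised sulfur needs a larger basis than def2-SVP. B3LYP-D3(BJ)/def2-SVP puts this step's reaction energy too high: on the same geometries ωB97M-V/def2-TZVP gives -12.5 kcal/mol.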